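In the structures as drawn, `O=C(N(c1c(ccc([c:8]1)[N+](=O)[O-])N1CCCCC1)C[CH:3]=[CH2:9])CCl>>c12c(ccc([c:8]1[CH2:9][CH:3]CN2C(CCl)=O)[N+](=O)[O-])N1CCCCC1`, C8 is the radical carbon of the aryl ring and carries no hydrogen. It stands between the ring carbon bearing the nitro group and the ring carbon bearing the amide nitrogen. A piperidine ring stands on the aryl carbon at the other side of that nitrogen-bearing carbon. The amide nitrogen also carries a chloroacetyl group and a methylene group, and this methylene group is bonded to C3, which is double-bonded to the terminal carbon C9. The change drawn is an attack of an aryl radical on an allyl group that makes a six-membered ring. C9-C8 is the new bond, and it closes a ring made up of the amide nitrogen, its methylene group, C3, C9, C8 and the aryl carbon bearing that nitrogen. As drawn, no bond breaks. C9-C3 falls to a single bond, and in the product C3 is the radical carbon.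

At the saddle point, how far apart do C9 and C8 stand? And what length does C9-C3 have there? The computed structure shows a C9-C8 length of 2.41 Å at the saddle and a C9-C3 distance of 1.34 Å at the transition state. Set beside these are a C9-C3 distance of 1.32 Å at the reactant end and a C9-C3 distance of 1.49 Å in the path's last minimum, along with C9-C8 of length 1.51 Å at the product end of the path.

How high is the barrier, and what is the energy of the step as a whole? On energies, counting starts at the path's first minimum, in gas-phase electronic energy. OrbMol v2 (a neural network potential) produced the energies and structures. The calculation yields a 1.7 kcal/mol barrier for closing the ring. For the step as a whole, it has a -39.3 kcal/mol reaction energy, from start to end of the path. The path was followed from a single initial conformer. The potential mimics ωB97M-V/def2-TZVPD.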